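`COC(=O)[C:5](C)=[N+:1]=[N-:4].C[C:8]#[C:6]c1cccnc1`

Two bonds have to be made, C5-C6 and N4-C8, and a sceptic checks that claim against the drawing itself: `COC(=O)[C:5](C)=[N+:1]=[N-:4].C[C:8]#[C:6]c1cccnc1>>COC(=O)[C@:5]1(C)[N:1]=[N:4][C:8](C)=[C:6]1c1cccnc1`. In `COC(=O)[C:5](C)=[N+:1]=[N-:4]`, C5 carries a methyl group and the ester group, and it stands double-bonded to N1. N1 carries the formal positive charge, and its neighbour N4 carries the formal negative charge. In `C[C:8]#[C:6]c1cccnc1`, a triple bond joins C6 and C8; C8 bears a methyl group and C6 bears the pyridine ring.

Now the other side of the arrow. In `COC(=O)[C@:5]1(C)[N:1]=[N:4][C:8](C)=[C:6]1c1cccnc1`, C5 holds four single bonds: to the methyl group, to the ester group, to N1 and to C6. So C5-N1 drops to a single bond. C6 and C8 are joined there by a double bond. The drawing has N1 and N4 joined by a double bond on both sides of the arrow. The product holds a ring of five atoms, and no formal charge remains on any atom. Walking round that ring from C5, one meets N1, N4, C8 and then C6, which is bonded to C5 again. The methyl group stays on C8 and the pyridine ring stays on C6.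

The step drawn here, read from left to right, is a 1,3-dipolar cycloaddition of a diazo compound to an alkyne.

The terms of the count come next: here the level is B3LYP-D3(BJ)/def2-SVP in the gas phase, energies are told in electronic energy and a barrier is measured from the complex of the two partners, save where something else is named. The bond orders are of Wiberg's kind, in the IAO basis and the charges are IAO charges. The path has a single stage.

Where does the transition state lie on that path? The transition state is reached at 35% of the stretch of the path in which the bonds change. What stands at C5-C6 and N4-C8 at that point, in distance and in bond order, and how high is the energy? 35% of the way along the stretch of the path in which the bonds change, the electronic energy at B3LYP-D3(BJ)/def2-SVP in the gas phase lies 23.5 kcal/mol above the complex of the two partners; C5-C6 measures 2.31 Å (bond order 0.27), N4-C8 measures 2.12 Å (0.34).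

How high is the barrier, taken on its own terms? The path's own value is a barrier of 23.5 kcal/mol in electronic energy above the complex of the two partners at B3LYP-D3(BJ)/def2-SVP in the gas phase. A sceptic wants a second reading beside it: a barrier of 25.8 kcal/mol in electronic energy above the complex of the two partners at ωB97M-V/def2-TZVP//B3LYP-D3(BJ)/def2-SVP in the gas phase.

How far have the two forming bonds come by then, in bond order? The two forming bonds have made 29% of their change in bond order at the transition state, on average: by that measure (under 40% early, over 60% late) it is early; where it lies on the way, in per cent of the stretch, is another measure.

And beyond the top, what have C5-C6 and N4-C8 become? 98% of the way along the stretch of the path in which the bonds change, the electronic energy at B3LYP-D3(BJ)/def2-SVP in the gas phase lies 22.2 kcal/mol below the complex of the two partners; C5-C6 measures 1.59 Å (bond order 0.92), N4-C8 measures 1.48 Å (1.03).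

From the point at 98% of that stretch the energy has 11.9 kcal/mol yet to fall to the minimum at the product end of the path. The step as drawn has a reaction energy that comes to -34.1 kcal/mol in electronic energy between the minima at the two ends of the path at B3LYP-D3(BJ)/def2-SVP in the gas phase.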